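Question: What do the drawings of the two additions below show, and what does the calculation find for each on the way from two molecules to one?

The first reaction is `[CH:9]#[CH:3].[N-:12]=[N+:2]=[O:8]>>[n:12]1[cH:9][cH:3][o:8][n:2]1`. C9-N12 forms and C3-O8 forms, and these two new bonds are the whole list of bonds made in it. Nothing that is linked at the start is unlinked at the end. The second reaction is `[H]/[C-:5]=[N+:4](\O)C(=C)N.C=[CH2:6]>>C=C(N)[N:4](O)[CH2:5][CH:6]=C`. Here C5-H6 forms, C5-C6 forms and C6-H6 breaks, and C5-N4 drops to a single bond.

The partners of the first reaction are `[CH:9]#[CH:3]` and `[N-:12]=[N+:2]=[O:8]`. The hydrocarbon is acetylene: C9 and C3 are joined by a triple bond and each carries one hydrogen. The other partner is nitrous oxide, a chain of three atoms. Its end nitrogen N12 is drawn with a negative formal charge, its middle nitrogen N2 with a positive one, and O8 is the other end. Each end of the chain meets one carbon of the alkyne: N12 goes to C9, O8 to C3. The product `[n:12]1[cH:9][cH:3][o:8][n:2]1` is a ring of five atoms as drawn, in the sequence N12, C9, C3, O8, N2, and N2 links back to N12. Both hydrogens stay where they were, one on C9 and one on C3. The formal charges of nitrous oxide are gone from the drawing, and the triple bond of acetylene has turned into a ring bond. New at the end is the ring itself. At the saddle point the reacting atoms form a ring of five atoms.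

The partners of the second reaction are `[H]/[C-:5]=[N+:4](\O)C(=C)N` and `C=[CH2:6]`. In the charged partner C5 carries one hydrogen and a negative formal charge and is double-bonded to N4, which carries the positive charge. N4 bears two further groups: a hydroxyl group, and a carbon atom that holds an amino group and, through a double bond, a terminal methylene group. The other partner is ethylene; C6 is one of its two carbons and H6 one of the hydrogens on C6. H6 leaves C6 and ends on C5, and C6 itself is bonded to C5. In the product `C=C(N)[N:4](O)[CH2:5][CH:6]=C` C5 is a methylene carbon between N4 and C6, with two hydrogens, H6 being one of them. The double bond of ethylene is still drawn; C6 is now the inner carbon of a vinyl group, and N4 carries an allyl group. The hydroxyl group, the amino group and the methylene group are untouched. The formal charges are gone, and the product is an open chain. At the saddle point three of the four named atoms form a ring, and a bond that changes lies outside it.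

Read off the drawings, the two are alike in several points. Each starts from a two-carbon hydrocarbon and a partner drawn with a negative and a positive formal charge on neighbouring atoms. In each, two bonds form, the charges vanish from the drawing, and one molecule is left. They part in much else. One hydrocarbon is an alkyne, the other an alkene. One charged partner has three atoms and no hydrogen, the other a chain with hydroxyl, amino and methylene groups. In the ring closure the two new bonds end on two different atoms of each partner; in the hydrogen transfer both end on one carbon of the charged partner. One product is a ring, the other an open chain. A bond breaks in the hydrogen transfer and none in the ring closure.

Set side by side by what the named atoms are, in the second reaction a hydrogen is among the atoms whose bonds form or break, in the first reaction none is; both start from two molecules and end as one.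

The level is ωB97M-V/def2-TZVP on geometries from B3LYP-D3(BJ)/def2-SVP in the gas phase throughout; each barrier is counted from the separated molecules. Zero-point and thermal terms come from a frequency calculation at B3LYP-D3(BJ)/def2-SVP, at 298.15 K. The first reaction's barrier in kcal/mol: electronic energy 28.0; with zero-point energy 29.0; enthalpy 27.8; free energy (harmonic, 1 atm) 37.2; free energy (low modes after Grimme, 1 M) 35.3. For the second reaction, in kcal/mol: 28.3 in electronic energy, 27.8 with zero-point energy, 27.4 as an enthalpy, 37.9 as a free energy (harmonic, 1 atm), 36.4 as a free energy (low modes after Grimme, 1 M). At 298.15 K a move of the standard state from 1 atm to 1 M takes 1.9 kcal/mol (RT ln 24.46) off both free-energy barriers: two molecules become one saddle point in each reaction. What is left of the last step once the standard state is set aside, about 0.0 in the first reaction and about +0.3 kcal/mol in the second, is the low modes' treatment after Grimme.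

For the ring closure and the hydrogen transfer the calculation finds that zero-point energy shifts the second reaction's barrier by -0.5 and the first reaction's by +1.0 kcal/mol; 1.5 kcal/mol lies between the two steps, and the lower one is the second reaction's. Counted off the drawings, the bonds to hydrogen are two in the starting pair of the ring closure, both on the alkyne, and ten in the starting pair of the hydrogen transfer, six on the charged partner and four on ethylene: above 2,500 cm-1 the first reaction has two modes in the two separate molecules and two at the saddle point, the second ten and nine; in both the first count equals the number of bonds to hydrogen atoms. In the second reaction's drawing C6-H6 breaks and C5-H6 forms, and of the two zero-point steps the modes above 2,500 cm-1 give -0.1 in the first reaction and -4.3 kcal/mol in the second, 4.2 kcal/mol apart, the lower in the second reaction; all other modes together give +1.1 in the first and +3.8 kcal/mol in the second. Between the ring closure and the hydrogen transfer, the zero-point step is the lower where a hydrogen is among the atoms whose bonds form or break, as in 72 of 100 pairs of this kind. For the addition of nitrous oxide to acetylene, set among computed reactions of its own make, +1.0 kcal/mol is the first reaction's zero-point step; the 528 reactions from two molecules with no hydrogen among the atoms whose bonds form or break have a median of +1.4, with the first tenth at +0.3 and the last at +2.2 kcal/mol: it lies between the two tenths. Ethylene's hydrogen goes from C6 to C5, carbon to carbon, and among the 275 reactions from two molecules, where a hydrogen goes from carbon to carbon, the zero-point step has a median of -0.4 and its first and last tenth at -1.3 and +0.4 kcal/mol: the second reaction's, -0.5 kcal/mol, lies between these two tenths. With the ring closure taken against the hydrogen transfer, counted as the first reaction's barrier less the second's, the gap is -0.3 kcal/mol in electronic energy and -1.1 kcal/mol in free energy (low modes after Grimme, 1 M): it has moved by no more than 1.0 kcal/mol.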